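How high is the barrier in this step? I turn to the drawing.

`[CoH:4]<-1(<-[C-:2]#[O+])(<-[C-]#[O+])(<-[CH:3](=[CH2:6]1)COc1ccc(cc1)N1C(N=C(N=C1N)N)(C)C)<-[P:1](C)(C)C>>[Co:4]([CH2:6][CH2:3]COc1ccc(cc1)N1C(N=C(N=C1N)N)(C)C)(<-[C-]#[O+])(<-[C-:2]#[O+])<-[P:1](C)(C)C`

Arrows mark atoms through which ligands lend electrons to the metal, and neighbouring carbons with arrows are held side-on as one unit. What sits on the metal? In the starting complex Co4 carries trimethylphosphine and two carbon monoxide ligands. H4 sits on Co4 too, and the alkene C3-C6 completes the set. The group on C3 is an aryl ether that ends in a triazine ring with amino groups and a pair of methyl groups. I set that group aside for now and watch the metal. The drawing shows an insertion of an alkene into a cobalt-hydrogen bond that gives the linear alkyl. C3-H4 forms while Co4-H4 and Co4-C3 turn into an agostic contact. The origin of energies and structures is a neural network potential, OrbMol v2; OrbMol v2 was fitted to ωB97M-V/def2-TZVPD, and a small network taught at this level on like steps corrected geometries and energies alike. The complex was computed as a singlet throughout.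

The forecaster was given the structures, the type of step, the method and a remark on the start, and no number. The forecaster reasoned that the alkene had to turn about the metal axis and that H4 had to bend toward C3, and it counted this turning as part of the cost. It judged that the donating phosphine loosened the metal-hydrogen bond and made the hydrogen more hydridic, while the carbonyls withdrew charge and left the alkene easy to slip. It expected hydrogen migration on a first-row metal to be easy, with a moderate barrier. It reasoned that the new carbon-hydrogen and metal-carbon bonds largely repaid what was lost, though a vacant site remained on an electron-poor alkyl, and that a hydrogen on C3 could lean back to the metal and recover some of the cost. It judged that the distant aryl ether and triazine portion mattered little, and it expected a mildly uphill step. It also reasoned that the saddle point was somewhat late but still tight, with H4 staying near the metal.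

Now I turn to the calculation, energies first. Gas-phase electronic energy is meant, counted from the starting minimum. I find a saddle point 10.2 kcal/mol above the start. One initial conformer underlies the barrier. For the barrier the guess was 13.0 kcal/mol, 2.8 kcal/mol too high. Counted from the start, the final form is 6.7 kcal/mol higher. For the end minus the start the forecast was 4.0 kcal/mol, 2.7 kcal/mol too low.

Next I look at the geometry. At the start the alkene lies across the line from Co4 to H4, so its turn is part of the climb. I follow the moving hydrogen. C3-H4 runs from 1.65 Å at the saddle point to 1.23 Å in the second minimum. For C3-H4 at the saddle point the guess, 1.65 Å, equals what was computed. Co4-H4 is 1.46 Å in the first minimum, 1.49 Å at the saddle point and 1.63 Å in the second minimum. The forecast of 1.53 Å for Co4-H4 in the transition state lay 0.04 Å too long. Then I check the carbons on the metal. In the first minimum Co4-C3 is 2.05 Å, at the transition state 2.11 Å, in the second minimum 2.13 Å. Co4-C6 moves from 2.06 Å at the transition state to 1.97 Å in the second minimum. In the first minimum C3-C6 is 1.40 Å, at the transition state 1.40 Å, in the second minimum 1.47 Å. At the end H4 and C3 are held by Co4 in an agostic contact that is not drawn. I look at the other ligands as well. At the start P1 stands opposite H4 on Co4, and at the end it still stands opposite H4. Co4-P1 runs from 2.24 Å through 2.16 Å in the transition state to 2.12 Å. Co4-C2 is 1.78 Å in the first minimum, 1.78 Å in the transition structure and 1.82 Å in the second minimum.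

I keep a few cautions beside these numbers. Zero-point energy is not part of the electronic energies, while a hydrogen moves in this step. Forms with the ligands rearranged were not computed. No other reactive group of the molecule was tried.

The calculation did not choose which carbon ends on cobalt; the drawing set it.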